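I start from the bonds in `C[Si](C)(C)[C:6]1=[CH:3][C:8](=O)[C@H:5]1C#N>>C[Si](C)(C)/[C:6]([CH:3]=[C:8]=O)=[CH:5]\C#N`. C8-C5 breaks, and it is the one bond that does. C8-C3 rises to a double bond. C6-C5 rises to a double bond. C3-C6 drops to a single bond.

Now I read the reactant. Its ring has four atoms: C3, C5, C6 and C8. C8 carries the oxygen. C5 carries the cyano group. C6 carries the trimethylsilyl group. Once the ring is open, the carbons form a chain: C8, C3, C6, C5. Each group stays on its own carbon.

As drawn, from left to right, this step is an electrocyclic ring opening of a cyclobutenone to a vinylketene.

I have the structures, so I turn to the energy of this change. The saddle point and the minima on both sides were optimised at B3LYP-D3(BJ)/def2-SVP. Every other level is a single point on those geometries. For everything that comes, energies are given in electronic energy at B3LYP-D3(BJ)/def2-SVP in the gas phase, unless something else is named, and a barrier is counted from the minimum at the reactant end of the path. How far does the barrier differ from level to level? Which way does each shift go? What happens to the reaction energy?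

I take the shifts before the barriers. I begin by keeping the same functional and changing the basis set.

Set against B3LYP-D3(BJ)/def2-SVP, B3LYP-D3(BJ)/6-31G(d)//B3LYP-D3(BJ)/def2-SVP moves the barrier, counted from the minimum at the reactant end of the path, by 0.4 kcal/mol, which counts as about the same, both in electronic energy in the gas phase.

Two levels share a basis set. I turn to them now.

Set against B3LYP-D3(BJ)/def2-SVP, M06-2X/def2-TZVP//B3LYP-D3(BJ)/def2-SVP raises the barrier, counted from the minimum at the reactant end of the path, by 3.2 kcal/mol, both in electronic energy in the gas phase.

Set against B3LYP-D3(BJ)/def2-SVP, PBE0-D3(BJ)/def2-TZVP//B3LYP-D3(BJ)/def2-SVP raises the barrier, counted from the minimum at the reactant end of the path, by 1.9 kcal/mol, both in electronic energy in the gas phase.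

The remaining level returns to the basis set of the geometry's own level.

Set against B3LYP-D3(BJ)/def2-SVP, ωB97X-D/def2-SVP//B3LYP-D3(BJ)/def2-SVP raises the barrier, counted from the minimum at the reactant end of the path, by 5.5 kcal/mol, both in electronic energy in the gas phase.

Now I write down the barriers themselves, in that same order, with the geometry's own level at the head: on the geometries optimised at B3LYP-D3(BJ)/def2-SVP, the saddle point's and those of the minima on both sides, the barrier in electronic energy above the minimum at the reactant end of the path in the gas phase comes to 17.9 kcal/mol at B3LYP-D3(BJ)/def2-SVP, 18.3 kcal/mol at B3LYP-D3(BJ)/6-31G(d), 21.1 kcal/mol at M06-2X/def2-TZVP, 19.8 kcal/mol at PBE0-D3(BJ)/def2-TZVP and 23.4 kcal/mol at ωB97X-D/def2-SVP.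

That leaves the two ends of the path. Where does the open chain lie against the ring? I go through the levels once more, in the same order. The geometry's own level comes with a reaction energy of -7.7 kcal/mol in electronic energy between the minima at the two ends of the path at B3LYP-D3(BJ)/def2-SVP in the gas phase. Beside it I set a reaction energy of -6.4 kcal/mol in electronic energy between the minima at the two ends of the path at B3LYP-D3(BJ)/6-31G(d)//B3LYP-D3(BJ)/def2-SVP in the gas phase. I note next a reaction energy of -7.1 kcal/mol in electronic energy between the minima at the two ends of the path at M06-2X/def2-TZVP//B3LYP-D3(BJ)/def2-SVP in the gas phase. Then comes a reaction energy of -4.3 kcal/mol in electronic energy between the minima at the two ends of the path at PBE0-D3(BJ)/def2-TZVP//B3LYP-D3(BJ)/def2-SVP in the gas phase. I close with a reaction energy of -2.4 kcal/mol in electronic energy between the minima at the two ends of the path at ωB97X-D/def2-SVP//B3LYP-D3(BJ)/def2-SVP in the gas phase.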